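`C[C:9]1([CH:4](O)[OH:3])[CH:8]2C[C:7]21C`

Six atoms carry everything that changes here: H3, O3, C4, C9, C7 and C8, and at the saddle point these reacting atoms close into a ring of six atoms. What does that ring have to do? Read it off the reactant `C[C:9]1([CH:4](O)[OH:3])[CH:8]2C[C:7]21C`. C9 holds a methyl group and the carbon C4, and C4 bears two hydroxyl groups; one of them is O3 with its hydrogen H3. C9 is also bonded to C7 and to C8, and these two are bonded to each other.

The products are `C[C:9]1=[C:7](C)C[CH2:8]1` and `O[CH:4]=[O:3]`. Going round the ring, O3-H3 breaks and C8-H3 forms, so the hydrogen passes from oxygen to carbon. C9-C4 breaks, which sets the carbon with its two oxygens free as a molecule of its own, and C4-O3 rises to a double bond. C7-C8 breaks, which opens the bicyclic skeleton, and C9-C7 rises to a double bond within the four-membered carbocycle that is left.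

Three bonds break and one forms, all in the same step. How high is the saddle point that this costs? Before any figure, what must be known about it? A barrier means nothing until its level, its medium, its kind of energy and its zero are fixed. The convention is this: barriers are counted from the minimum at the reactant end of the path; unless something else is named they are given in electronic energy, in the gas phase, at B3LYP-D3(BJ)/def2-SVP.

That level also supplied the structures; each other level is a single point on them. How differently do these levels price the same climb? For this fragmentation, keeping the structures of the saddle point and of the minima on both sides as B3LYP-D3(BJ)/def2-SVP gave them, the barrier in electronic energy above the minimum at the reactant end of the path in the gas phase is 31.7 kcal/mol at B3LYP-D3(BJ)/def2-SVP, 32.4 kcal/mol at B3LYP/def2-SVP, 39.8 kcal/mol at M06-2X/def2-TZVP and 35.2 kcal/mol at ωB97M-V/def2-TZVP.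

And the energy between the two ends of the path? The geometry's own level returns a -27.5 kcal/mol reaction energy in electronic energy between the minima at the two ends of the path at B3LYP-D3(BJ)/def2-SVP in the gas phase. With the dispersion term left off, the calculation finds a -28.0 kcal/mol reaction energy in electronic energy between the minima at the two ends of the path at B3LYP/def2-SVP//B3LYP-D3(BJ)/def2-SVP in the gas phase. Next in the list stands a -16.9 kcal/mol reaction energy in electronic energy between the minima at the two ends of the path at M06-2X/def2-TZVP//B3LYP-D3(BJ)/def2-SVP in the gas phase. The fourth entry is a -22.6 kcal/mol reaction energy in electronic energy between the minima at the two ends of the path at ωB97M-V/def2-TZVP//B3LYP-D3(BJ)/def2-SVP in the gas phase.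

What remains to be asked is the distance of each barrier from that of the geometry's own level, and its direction. Taking the levels in the same order, in electronic energy in the gas phase, the change from B3LYP-D3(BJ)/def2-SVP to B3LYP/def2-SVP//B3LYP-D3(BJ)/def2-SVP moves the barrier, counted from the minimum at the reactant end of the path, by 0.7 kcal/mol, which counts as about the same. For the next level, in electronic energy in the gas phase, the change from B3LYP-D3(BJ)/def2-SVP to M06-2X/def2-TZVP//B3LYP-D3(BJ)/def2-SVP raises the barrier, counted from the minimum at the reactant end of the path, by 8.1 kcal/mol. Finally, in electronic energy in the gas phase, the change from B3LYP-D3(BJ)/def2-SVP to ωB97M-V/def2-TZVP//B3LYP-D3(BJ)/def2-SVP raises the barrier, counted from the minimum at the reactant end of the path, by 3.5 kcal/mol.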